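Bonds to make and break in `CC(C)(CC#N)[C:1]#[CH:9].C[BH:2]C>>CC(C)(CC#N)/[CH:1]=[CH:9]/[B:2](C)C`: C9-B2 forms, C1-H2 forms, and B2-H2 breaks, all in the same step, with H2 moving from boron to carbon. Two partners, then. One is an alkyne with a cyano group at its far end, the other is dimethylborane. Taking the alkyne's reacting atoms in turn: C9 is the terminal carbon and carries one hydrogen as its only substituent. C1 is the internal carbon, tied to C9 by the triple bond and to a quaternary carbon by a single bond. That quaternary carbon holds two methyl groups and a methylene, and the methylene carries the cyano group. On the other partner, B2 has three bonds in all: two to methyl groups and one to H2. It is drawn as a single molecule with three groups on boron. Now what's new in the product: C9 bears B2 beside its own hydrogen, C1 bears the former H2 beside the quaternary carbon, and C9-C1 is a double bond, drawn with B2 and the quaternary carbon on opposite sides.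

This reaction's class has a card (the numbers of one class's reactions, counted together), which rests on 32 reactions of our own computing; each is, as drawn, a hydroboration of an alkyne by a free monomeric borane, boron and hydrogen adding to one side over four centres; without exception they pair a terminal alkyne with dimethylborane, or methoxyethyne with catecholborane; the card takes, of each reaction, the path that forms the new stereogenic double bond in the (E) form. Measured from the separated molecules, every barrier here is an electronic energy at ωB97M-V/def2-TZVP//B3LYP-D3(BJ)/def2-SVP in the gas phase. From 0.0 kcal/mol to 3.4 kcal/mol run the middle eight tenths of the card's barriers; the median of all is 1.6 kcal/mol. With each member left out in turn, the median of the others misses its barrier by 1.6 kcal/mol on the mean and comes within two kcal/mol for 84% of them. For this reaction, left out of the count, the card says 1.6 kcal/mol. Calculated, this reaction's barrier is 0.6 kcal/mol. This reaction's barrier falls inside the span of eight of ten of the card's barriers. Estimate and calculation lie 1.0 kcal/mol apart, the estimate too high; on the mean the card errs by 1.6 kcal/mol, so this miss is the smaller. At the saddle point, for C9-B2 eight of ten of the card's reactions have 1.74 Å to 1.82 Å, the card estimates 1.77 Å, and the calculation gives 1.78 Å; for C1-H2 eight of ten of the card's reactions have 1.85 Å to 1.97 Å, the card estimates 1.87 Å, and the calculation gives 1.89 Å; for B2-H2 eight of ten of the card's reactions have 1.23 Å to 1.25 Å, the card estimates 1.25 Å, and the calculation gives 1.25 Å.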